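`C[C:5](=[CH2:1])[O:4][CH2:8][C:6]#[C:9]c1ccc(C#N)cc1>>C[C:5]([CH2:1][C:9](c1ccc(C#N)cc1)=[C:6]=[CH2:8])=[O:4]`

`COC(=O)C[C:9]#[C:6][CH2:8][O:4][C:5](C)=[CH2:1]>>COC(=O)C[C:9]([CH2:1][C:5](C)=[O:4])=[C:6]=[CH2:8]`

The two reactions drawn here belong to one class: read from left to right, each is a propargyl Claisen-type [3,3]-sigmatropic rearrangement to an allene.

Both reactions share one reacting skeleton. The ether oxygen O4 links C5 to the methylene carbon C8; C5 carries a methyl group and a double bond to the terminal methylene carbon C1, and C8 is attached to the alkyne C6-C9. In both reactions one bond forms, C1-C9, and one breaks, O4-C8. The six atoms C1, C5, O4, C8, C6 and C9 make up the ring of the transition state. C1-C5 drops to a single bond, C5-O4 rises to a double bond, C8-C6 rises to a double bond, and the triple bond C6-C9 drops to a double bond. The one group that is changed sits on C9, an atom that gains a bond in the step. In the 4-cyanophenyl member, C9 carries a benzene ring directly, with a cyano group para to C9. In the (methoxycarbonyl)methyl member, C9 carries a methylene carbon that bears a methyl ester group. Each product is a methyl ketone: C5 carries the methyl group and the carbonyl oxygen O4, and it is linked through C1 to C9. The atoms C9, C6 and C8 form an allene that ends in the methylene carbon C8, and the varied group stays on C9.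

Both kinds of energy are computed on one set of geometries, optimised at B3LYP-D3(BJ)/def2-SVP, with the harmonic frequencies from there; all barriers here come from one level, B3LYP-D3(BJ)/def2-SVP, in the gas phase; the zero of both barriers is the reactant at its lowest located minimum; no lower barrier is named where the two lie within 1.0 kcal/mol; the free energies are for 298.15 K, each molecule taken as an ideal gas at 1 atm. In electronic energy the calculation gives 28.2 kcal/mol for the 4-cyanophenyl member and 25.3 kcal/mol for the (methoxycarbonyl)methyl member: the (methoxycarbonyl)methyl member has the lower barrier, by 2.9 kcal/mol. For the 4-cyanophenyl member the barrier in free energy is 28.1 kcal/mol, for the (methoxycarbonyl)methyl member it is 25.6 kcal/mol; between the two lies a gap of 2.5 kcal/mol, the (methoxycarbonyl)methyl member being the lower. The change from electronic energy to free energy moves the 4-cyanophenyl member's barrier by -0.1 kcal/mol and the (methoxycarbonyl)methyl member's by +0.3 kcal/mol; the gap between the two, counted as the (methoxycarbonyl)methyl member's barrier less the 4-cyanophenyl member's, changes from -2.9 kcal/mol to -2.5 kcal/mol, by 0.4 kcal/mol. Taking the counted pairs of the class together, 100 pairs of 73 reactions, the sizes of the moves have these medians: 0.9 kcal/mol for a barrier, 0.6 kcal/mol for a gap; for eight of ten gaps the move is 0.9 kcal/mol or less; where the gap is called in electronic energy, in 77 pairs, the order holds in free energy in 69, turns in none and is too close to call in 8; the class's count takes in this pair too. With a further pair of the class in view, the gap in free energy is usually found within 0.9 kcal/mol of the gap in electronic energy; the barriers themselves move somewhat further: 0.9 kcal/mol in the median against 0.6 kcal/mol, less than twice as far; these numbers are on the change of the kind of energy alone, not on how true the harmonic treatment is. For this pair the gap's move is 0.4 kcal/mol: within the 0.9 kcal/mol that covers eight cases of ten; the (methoxycarbonyl)methyl member has the lower barrier in electronic energy and in free energy alike: the order holds.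

How often such an estimate holds was counted on some computed cases of the class; for further cases it may hold less often.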